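Bonds to track, by label, in `C#[C:4][CH2:6][C:9](O)=[O:5]>>C#[C:4][O:5][C:9](O)=[CH2:6]`: O5-C4 forms and C6-C4 breaks. Steps of two public data sets, computed anew, with the same pattern of forming, breaking and order-changing bonds between the same elements make up its class.

Keep the labels straight. The reactant is a carboxylic acid with a terminal alkyne on its chain, and one methylene group stands between the two functions. C4 is the inner alkyne carbon, triple-bonded to a terminal carbon that bears one hydrogen and single-bonded to C6. C6 is the methylene carbon, with two hydrogens, and it links C4 to C9. C9 is the acid carbon: it carries a hydroxyl group, the single bond to C6 and a double bond to O5. O5 is the carbonyl oxygen, bonded to C9 alone. As drawn, the four labelled atoms lie along one chain, C4 to C6 to C9 to O5, and the bond that forms joins the two ends of that chain.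

The alkyne unit is handed from C6 to O5 in this step, and its triple bond is drawn on both sides. Inside the chain, C9-O5 drops to a single bond and C9-C6 rises to a double bond. What is new in the product, an open-chain enol ether: an ether oxygen, O5, between C9 and the alkyne, and a terminal methylene, C6, double-bonded to C9, which keeps its hydroxyl group. Every hydrogen stays on the atom that bears it in the reactant. The two molecules are isomers. At the saddle point the reacting atoms C4, C6, C9 and O5 form a ring of four atoms.

On geometries from B3LYP-D3(BJ)/def2-SVP throughout: electronic energies in the gas phase, with barriers from the minimum at the reactant end of the path. This step's barrier reads 95.9 kcal/mol at B3LYP/def2-SVP and 96.0 kcal/mol at B3LYP-D3(BJ)/def2-SVP, a move by +0.1 kcal/mol. Its class, 241 steps computed alike, has a median of +0.3 kcal/mol for that change, with eight of ten from -0.4 kcal/mol to +0.7 kcal/mol: this step lies inside that span. The class's median move, +0.3 kcal/mol, is small: what counts on a next step of this class computed alike is the allowance: the barrier at B3LYP/def2-SVP with the median added came within 0.7 kcal/mol of the barrier at B3LYP-D3(BJ)/def2-SVP in eight of ten or more of these steps. This step's own sum, 96.2 kcal/mol, misses its barrier at B3LYP-D3(BJ)/def2-SVP by 0.2 kcal/mol: within the allowance; taken as it is, the barrier at B3LYP/def2-SVP misses that at B3LYP-D3(BJ)/def2-SVP by 0.1 kcal/mol; this step is one of the 241 steps counted.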